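`O=[C:8]=[CH:5]F.CC(Cl)=[C:4]=[O:2]`

I start with the groups. C5 carries a fluorine and a hydrogen, and it is double-bonded to C8, the central carbon of `O=C=CF`. C4 is the central carbon of `CC(Cl)=[C:4]=[O:2]`. It is double-bonded to O2, and its other neighbour carries a methyl group and a chlorine. As drawn, the step is `O=[C:8]=[CH:5]F.CC(Cl)=[C:4]=[O:2]>>C/C(Cl)=[C:4]1/[C@H:5](F)[C:8](=O)[O:2]1`.

The step drawn here, read from left to right, is a [2+2] cycloaddition of two ketenes to a 4-alkylidene beta-lactone (the diketene type).

Now the bookkeeping. Two bonds form: C5-C4 and C8-O2. C5-C8 drops to a single bond. C4-O2 drops to a single bond too. The product holds a four-membered ring.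

What would one expect from these structures? The forecaster reasoned that the fluorine on C5 would weaken that carbon as a nucleophile. It reasoned that this would push the barrier up. The chlorine next to C4 was thought to sharpen C4 as an electrophile and to offset part of that push. The forecaster argued that orthogonal ketene orbitals would spare the approach a true face-to-face geometry. For the energy of the whole step, the forecaster reasoned that high-energy ketenes would make the step clearly downhill. It expected the four-membered ring to temper that gain.

I need energies now. Energies are given in electronic energy at ωB97M-V/def2-TZVP//B3LYP-D3(BJ)/def2-SVP in the gas phase, unless something else is named, and a barrier is counted from the separated molecules.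

The barrier comes first. The calculation gives an 11.2 kcal/mol barrier in electronic energy above the separated molecules at ωB97M-V/def2-TZVP//B3LYP-D3(BJ)/def2-SVP in the gas phase. The blind forecast of 28.0 kcal/mol for the barrier in electronic energy above the separated molecules at ωB97M-V/def2-TZVP//B3LYP-D3(BJ)/def2-SVP in the gas phase was 16.8 kcal/mol too high.

I move my zero next. For the same saddle point I now have a 14.3 kcal/mol barrier in electronic energy above the complex of the two partners at ωB97M-V/def2-TZVP//B3LYP-D3(BJ)/def2-SVP in the gas phase. The gap between the two zeros has a figure of its own. Counted from the complex of the two partners the barrier in electronic energy at B3LYP-D3(BJ)/def2-SVP in the gas phase is 5.0 kcal/mol higher than counted from the separated molecules. One caution: in a basis of this size each partner borrows the other's basis functions once the two are close, which lowers the complex and the transition state by a few kcal/mol against the separated molecules (basis-set superposition).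

Now I keep the geometries fixed and change only the method. The barrier in electronic energy above the separated molecules in the gas phase, always with the saddle point and the minima on both sides as optimised at B3LYP-D3(BJ)/def2-SVP, comes to 9.4 kcal/mol at B3LYP-D3(BJ)/def2-SVP, 12.2 kcal/mol at B3LYP/6-31G(d), 11.1 kcal/mol at B3LYP-D3(BJ)/def2-TZVP, 8.2 kcal/mol at PBE0-D3(BJ)/def2-TZVP and 11.2 kcal/mol at ωB97M-V/def2-TZVP. I take the shifts one by one. Set against B3LYP-D3(BJ)/def2-SVP, B3LYP/6-31G(d)//B3LYP-D3(BJ)/def2-SVP raises the barrier, counted from the separated molecules, by 2.8 kcal/mol, both in electronic energy in the gas phase. Then, set against B3LYP-D3(BJ)/def2-SVP, B3LYP-D3(BJ)/def2-TZVP//B3LYP-D3(BJ)/def2-SVP raises the barrier, counted from the separated molecules, by 1.7 kcal/mol, both in electronic energy in the gas phase. Finally, set against B3LYP-D3(BJ)/def2-SVP, PBE0-D3(BJ)/def2-TZVP//B3LYP-D3(BJ)/def2-SVP lowers the barrier, counted from the separated molecules, by 1.2 kcal/mol, both in electronic energy in the gas phase.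

One question remains: where does the step lead? The calculation arrives at a -46.7 kcal/mol reaction energy in electronic energy between the separate, relaxed molecules of the two sides at ωB97M-V/def2-TZVP//B3LYP-D3(BJ)/def2-SVP in the gas phase. The blind forecast of -23.0 kcal/mol for the reaction energy in electronic energy between the separate, relaxed molecules of the two sides at ωB97M-V/def2-TZVP//B3LYP-D3(BJ)/def2-SVP in the gas phase was 23.7 kcal/mol too high. Along the path itself I get a -43.7 kcal/mol reaction energy in electronic energy between the minima at the two ends of the path at ωB97M-V/def2-TZVP//B3LYP-D3(BJ)/def2-SVP in the gas phase. Beside it stands a -40.9 kcal/mol reaction energy in electronic energy between the minima at the two ends of the path at B3LYP-D3(BJ)/def2-SVP in the gas phase.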